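`O=[C:5]=[CH:3]F.N#Cc1cccc([CH:9]=[O:8])c1>>N#Cc1cccc([C@H:9]2[C@@H:3](F)[C:5](=O)[O:8]2)c1`

`O=[C:5]=[CH:3]Br.N#Cc1cccc([CH:9]=[O:8])c1>>N#Cc1cccc([C@@H:9]2[C@H:3](Br)[C:5](=O)[O:8]2)c1`

The two reactions drawn here belong to one class: read from left to right, each is a [2+2] cycloaddition of a ketene with a carbonyl compound to a beta-lactone.

The single change between the two structures lies on C3 of the ketene: fluorine in the fluoro member, bromine in the bromo member. Besides the halogen, C3 bears one hydrogen and is double-bonded to C5, the central ketene carbon, which carries a terminal carbonyl oxygen. The partner in both reactions is a benzaldehyde with a cyano group meta to the aldehyde group, whose carbon C9 is double-bonded to O8. Two bonds form: C3-C9 links the halogen-bearing ketene carbon to the aldehyde carbon, and C5-O8 links the central ketene carbon to the aldehyde oxygen. No bond breaks outright: C3-C5 drops to a single bond, and C9-O8 drops to a single bond. The halogen stands directly on C3, an atom that gains a bond, and next to C5, which also gains one. Each product is a beta-lactone with a four-membered ring. The ring runs through C3, C5, O8 and C9, with the carbonyl oxygen on C5, the halogen and one hydrogen on C3, and the cyanophenyl group and one hydrogen on C9.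

For either member a barrier is the height above the separated molecules; both kinds of energy rest on the geometries computed at B3LYP-D3(BJ)/def2-SVP, and the harmonic frequencies are computed there too; the level B3LYP-D3(BJ)/def2-SVP and the gas phase apply to every barrier here; a gap is called only where it is larger than 1.0 kcal/mol; zero-point-corrected means that the zero-point energy of the harmonic vibrations is added to the electronic energy.

The fluoro member's barrier stands at 7.9 kcal/mol and the bromo member's at 14.5 kcal/mol in electronic energy; the fluoro member's is the lower by 6.6 kcal/mol.

In the zero-point-corrected energy the barrier is 9.3 kcal/mol for the fluoro member and 15.7 kcal/mol for the bromo member; the fluoro member's is the lower by 6.4 kcal/mol.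

Going from electronic energy to the zero-point-corrected energy, the barrier of the fluoro member moves by +1.4 kcal/mol, that of the bromo member by +1.2 kcal/mol; with its sign, as the bromo member's barrier less the fluoro member's, the gap reads +6.6 kcal/mol and then +6.4 kcal/mol: a move of 0.2 kcal/mol.

Over 461 counted pairs, made of 357 reactions of this class, the sizes of the moves have these medians: 1.6 kcal/mol for a barrier, 0.1 kcal/mol for a gap; for eight of ten gaps the move is 0.3 kcal/mol or less; 338 of the pairs have a gap that is called in electronic energy: in the zero-point-corrected energy the order is kept in 333 of these, turned round in none and too close to call in 5; this pair is one of those counted.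

Turning to a further pair of the class, carry the gap over from electronic energy to the zero-point-corrected energy unchanged and allow 0.3 kcal/mol, which covers eight cases of ten; against a gap's 0.1 kcal/mol, a barrier's own median move is 1.6 kcal/mol: twice as much or more; the 0.3 kcal/mol comes from the spread of the gaps' moves and says nothing of the error of the harmonic treatment.

With 0.2 kcal/mol, the move of this pair's gap lies within the allowance of 0.3 kcal/mol; the fluoro member has the lower barrier in electronic energy and in the zero-point-corrected energy alike: the order holds.

How often such an estimate holds was counted on some computed cases of the class; for further cases it may hold less often.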